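Start at the centre of the drawn cation `[CH2:5]=[CH:4]C(=[OH+])/[CH:3]=[CH:9]/c1ccc(C(F)(F)F)cc1`. A carbon with no label carries an oxygen through a double bond, and that oxygen bears a hydrogen and the formal positive charge. Two arms leave this carbon. One arm is C4, double-bonded to C5, and C5 is a methylene end with two hydrogens. The other arm is C3, double-bonded to C9, and C9 carries one hydrogen and a benzene ring, with a trifluoromethyl group on that ring opposite the point of attachment. So the oxygen-bearing carbon stands between C4 and C3, and the two outer ends of the arms are C5 and C9.

The product as drawn has a five-membered ring. Its members, in order around the ring, are the oxygen-bearing carbon, C3, C9, C5 and C4. The labelled change is `[OH+]=C([CH:4]=[CH2:5])/[CH:3]=[CH:9]/c1ccc(C(F)(F)F)cc1>>OC1=[CH:3][C@H:9](c2ccc(C(F)(F)F)cc2)[CH2:5][CH+:4]1`. The new bond is C5-C9, and it joins the two arm ends. C5-C4 drops to a single bond, C3-C9 drops to a single bond, and the bond between the oxygen-bearing carbon and C3 rises to a double bond. In the drawing the oxygen now belongs to a hydroxyl group, and the formal positive charge stands on C4.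

As drawn, from left to right, this step is a Nazarov cyclisation.

Several things stand open. Where along the stretch of changing bonds does the transition state lie? How high is it? Do the bonds change in a single stage or in several? And how does the product end stand against the reactant end?

Unless something else is named, an energy here is an electronic energy at B3LYP-D3(BJ)/def2-SVP in the gas phase, and a barrier is counted from the minimum at the reactant end of the path. The bond orders are of Wiberg's kind, in the IAO basis.

The atoms to watch on the way up are C5 and C9, the pair that has to join. At 51% of the stretch of the path in which the bonds change the electronic energy at B3LYP-D3(BJ)/def2-SVP in the gas phase is 22.7 kcal/mol above the minimum at the reactant end of the path, with C5-C9 at 2.12 Å (bond order 0.35).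

Is this already the top of the climb? The transition state lies at 61% of the stretch of the path in which the bonds change. And where does the new bond reach the midpoint of its own change? C5-C9 reaches half of its change at 61% of that stretch. Setting the saddle point against the two ends of the change, judged by how far the bond changes have come, the transition state is central.

How high is that saddle point? The climb to it comes out as a barrier in electronic energy above the minimum at the reactant end of the path at B3LYP-D3(BJ)/def2-SVP in the gas phase that comes to 24.1 kcal/mol. Beside it stands a barrier in electronic energy above the minimum at the reactant end of the path at ωB97M-V/def2-TZVP//B3LYP-D3(BJ)/def2-SVP in the gas phase that comes to 20.8 kcal/mol.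

Do the bond changes split into separate stages on this path? Along the path the bonds change in one stage.

On the far side of the saddle point, look again at the distance between C5 and C9 and at the bond order of the new link. At 99% of the stretch of the path in which the bonds change the electronic energy at B3LYP-D3(BJ)/def2-SVP in the gas phase is 15.5 kcal/mol above the minimum at the reactant end of the path, with C5-C9 at 1.58 Å (bond order 0.92). At 99% of that stretch the path is not yet at its end: the energy there lies 2.4 kcal/mol above the minimum at the product end of the path. Over the whole step the calculation finds a reaction energy in electronic energy between the minima at the two ends of the path at B3LYP-D3(BJ)/def2-SVP in the gas phase that comes to 13.1 kcal/mol.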